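As drawn, the reactant `CC(C)(N)[C:4](=[O:8])[CH:3](O)[OH:9]` places a ketone carbon, C4, next to a carbon, C3, that bears two hydroxyl groups and the hydrogen H3. On its other side C4 is joined to a quaternary carbon carrying two methyl groups and an amino group. One of the hydroxyl groups on C3 is O9 with its hydrogen H9; the ketone oxygen is O8. In the product `CC(C)(N)[CH:4]([OH:8])[C:3](=[O:9])O` the roles of the two carbons are exchanged: C3 has become the carbon of a carboxylic acid and C4 that of a secondary alcohol. Four bonds to hydrogen are involved. C3-H3 breaks and C4-H3 forms, which carries H3 from one carbon to its neighbour. O9-H9 breaks and O8-H9 forms, which carries H9 from one oxygen to the other. Alongside, C3-O9 rises to a double bond and C4-O8 drops to a single bond. The reacting atoms form a ring of six atoms at the transition state.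

What would one expect from the structures alone? The forecaster reasoned that the two hydroxyl groups on C3 make H3 ready to leave with its electron pair, and it thought C4 a willing recipient. The forecaster judged a shift of hydrogen between adjacent carbons to be geometrically demanding, so the barrier was expected to lie above that of a simple proton transfer and below that of a homolysis. On timing, the forecaster expected the carbon-bound hydrogen to move before the oxygen-bound one. It reasoned that O8 would become a stronger base only once H3 had partly arrived at C4, and that H9 would leave O9 only then. The saddle point should therefore stand midway along the transfer of H3, with H9 expected to be still on O9. The forecaster concluded that the proton transfer would be completed as a second stage beyond the single saddle point.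

Two conventions are needed for following the path: the bond orders are of Wiberg's kind, in the IAO basis and the charges are IAO charges, and barriers are counted from the minimum at the reactant end of the path; unless something else is named they are given in electronic energy, in the gas phase, at B3LYP-D3(BJ)/def2-SVP. Near the reactant end, the thing to look at is where the two hydrogens stand relative to their old and new partners: at 8% of the stretch of the path in which the bonds change the electronic energy at B3LYP-D3(BJ)/def2-SVP in the gas phase is 16.1 kcal/mol above the minimum at the reactant end of the path, with C4-H3 at 1.84 Å (bond order 0.05), O8-H9 at 1.80 Å (0.09), C3-H3 at 1.15 Å (0.82), O9-H9 at 0.98 Å (0.77).

The next question is where the top of the path lies. In the calculation, the transition state lies at 47% of the stretch of the path in which the bonds change. The climb to it comes out as a 38.9 kcal/mol barrier in electronic energy above the minimum at the reactant end of the path at B3LYP-D3(BJ)/def2-SVP in the gas phase, and a single-point refinement on the same geometry yields a 41.7 kcal/mol barrier in electronic energy above the minimum at the reactant end of the path at ωB97M-V/def2-TZVP//B3LYP-D3(BJ)/def2-SVP in the gas phase. On the height, the blind forecast of 37.0 kcal/mol for the barrier in electronic energy above the minimum at the reactant end of the path at B3LYP-D3(BJ)/def2-SVP in the gas phase was 1.9 kcal/mol too low, which counts as a hit. As to the place of the saddle point, the blind forecast that the transition state would be central does not hold: judged by how far the bond changes have come, the transition state is early.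

How are the two hydrogens distributed at that saddle point? For the carbon side and the oxygen side, at the transition state, C4-H3 is further along than O9-H9, while O9-H9 and O8-H9 are about equally far along at the transition state.

Beyond the top, attention turns to H9 and its two oxygens. There, at 76% of the stretch of the path in which the bonds change the electronic energy at B3LYP-D3(BJ)/def2-SVP in the gas phase is 21.6 kcal/mol above the minimum at the reactant end of the path, with C4-H3 at 1.18 Å (bond order 0.77), O8-H9 at 1.31 Å (0.47), C3-H3 at 1.81 Å (0.07), O9-H9 at 1.25 Å (0.38). For the two oxygen-hydrogen bonds themselves, along the path O9-H9 and O8-H9 change together. Now the sequence of the two transfers. The blind forecast that C4-H3 would change before O9-H9 along the path holds: along the path O9-H9 lags behind C4-H3. What remains is the form of the path as a whole: the forecast that the path would run in two stages does not hold: the path has a single stage.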